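Which bonds change in the step `CC(=O)c1c[cH:1][cH:10][cH:2][c:4]1[O:5][CH2:11][CH:9]=[CH2:6]>>CC(=O)C1=C[CH:1]=[CH:10][C@@H:2]([CH2:6][CH:9]=[CH2:11])[C:4]1=[O:5]`, and how high is its barrier?

C2-C6 has to form and O5-C11 has to break: one new carbon-carbon bond, one carbon-oxygen bond lost. The reactant is an allyl aryl ether. Its benzene ring has six carbons: C4 carries the ether oxygen O5, the ring carbon on one side of C4 carries the acetyl group, and on the other side stands C2, which bears a hydrogen. O5 is bonded to the methylene C11, C11 to the methine C9, and C9 to the methylene end C6. The chain is let go at C11 and taken up at C6, so the same three carbons end up attached to the ring by their other end. Within the chain, C11-C9 rises to a double bond and C9-C6 drops to a single bond. O5 ends as a carbonyl oxygen: C4-O5 rises to a double bond. C2 keeps its hydrogen and, with C6 on it, is a saturated carbon in the product, so C2-C4 and C2-C10 drop to single bonds. C10-C1 rises to a double bond. The ring keeps its six carbons, but as drawn the product is a cyclohexadienone, with the ketone at C4, the acetyl group on the same ring carbon as in the reactant, and the allyl group on C2. All of this happens in the same step. At the saddle point C2, C4, O5, C11, C9 and C6 form a ring of six atoms in a boat shape, and C10-C1 lies outside it, as does C2-C10.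

Each number in a solvent rests on single points at the gas-phase geometries, in electronic energy at B3LYP-D3(BJ)/def2-SVP, and is set against the gas phase; the barrier is counted from the minimum at the reactant end of the path; up to 0.5 kcal/mol counts as about the same. For this rearrangement the calculation finds a barrier of 35.3 kcal/mol in the gas phase. With the conductor-like model, acetonitrile lowers the barrier by 2.0 kcal/mol; toluene lowers it by 1.0 kcal/mol. With SMD, acetonitrile lowers the barrier by 1.4 kcal/mol; toluene lowers it by 0.5 kcal/mol: the second counts as about the same as in the gas phase. Between the conductor-like model and SMD the barrier differs most for acetonitrile: by 0.6 kcal/mol, SMD's being the higher. Charges are IAO charges. The labelled atoms are C1, C10, C2 and C4 of the ring as drawn, the ether oxygen O5, and C11, C9 and C6 of the allyl chain; at them C2-C6 forms, O5-C11 breaks, C4-O5, C11-C9 and C10-C1 rise to double bonds, and C9-C6, C2-C4 and C2-C10 drop to single bonds. At the transition state the labelled atoms bear 0.22 e more charge, signs aside, than at the reactant end of the path. In every 100 steps computed alike whose labelled atoms bear over 0.10 e more charge, signs aside, at the transition state, acetonitrile in the conductor-like model lowers the barrier in 71, raises it in 9 and leaves it about the same in 20: this step belongs to the 71 with the lower barrier; in SMD acetonitrile lowers this step's barrier.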